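What does the step `[H]/N=C\[N+:8](N)([O-:1])[CH2:4]C>>[H]/N=C\[N:8](N)[O:1][CH2:4]C` make and break, and what margin belongs to its barrier? C4-O1 forms and C4-N8 breaks, and these two bonds are all that the labelled atoms mark as changing. In this step a carbon-oxygen bond forms and a carbon-nitrogen bond breaks; the steps of its class, steps that start from one molecule, taken from a public data set and computed anew, all share this pattern of bonds between the same elements. Of a structure only the changing bonds, and which of them have an atom in common, decide on membership; 10 non-hydrogen atoms is the largest member's size.

The reactant is one neutral molecule with two formal charges in it. N8 carries the formal positive charge and bears four substituents: O1, C4, an amino nitrogen and the carbon of an iminomethyl group, whose own nitrogen carries one hydrogen. O1 is bonded to N8 alone and carries the formal negative charge. C4 is the methylene end of an ethyl group, with two hydrogens and a methyl group on it, and its fourth bond goes to N8. C4-O1 and C4-N8 share C4, and O1 is bonded to N8 in the reactant, so the three reacting atoms are all linked as drawn. In the product, the new bond gives C4 an oxygen neighbour in place of its nitrogen neighbour. O1 now bears C4 and N8 and has no formal charge, and N8 now bears three substituents, O1, the amino nitrogen and the iminomethyl carbon, with no formal charge either.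

The two barriers are taken from the minimum at the reactant end of the path; one level serves throughout, B3LYP-D3(BJ)/def2-SVP, for geometries and harmonic frequencies too; free energies are for an ideal gas at 1 atm, 298.15 K; in this class one molecule passes through the saddle point. A free energy of activation holds more than the electronic barrier: the changes in zero-point energy and thermal enthalpy, and the entropy change times minus the temperature. This step's barrier goes from 56.3 kcal/mol in electronic energy to 54.1 kcal/mol in free energy: by -2.2 kcal/mol. -0.5 kcal/mol is the entropy term by itself: translation and nearly all rotation of the single molecule carry through to the saddle point unchanged. 137 steps counted for the class: a median correction of -2.3 kcal/mol, four in five between -3.4 kcal/mol and -0.6 kcal/mol; this step's correction lies inside that range. With 2.3 kcal/mol taken off, the electronic barrier met the barrier in free energy within 1.7 kcal/mol in at least four of five counted steps; the same serves for a further step of the class. The rule's answer for this step is 54.0 kcal/mol, the calculated barrier 54.1 kcal/mol; they part by 0.1 kcal/mol: inside the margin.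

How often such an estimate holds was counted on some computed cases of the class; for further cases it may hold less often.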